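`O=C1CC[N+:4](=[CH2:1])[N-:9]1.C1CC1[CH:2]=[CH2:3]>>O=C1CC[N:4]2[CH2:1][CH2:3][C@H:2](C3CC3)[N:9]12`

`O=C1CC[N+:4](=[CH2:1])[N-:9]1.C[CH:2]=[CH2:3]>>C[C@@H:2]1[N:9]2C(=O)CC[N:4]2[CH2:1][CH2:3]1`

The two reactions drawn here belong to one class: read from left to right, each is a 1,3-dipolar cycloaddition of an azomethine imine to an alkene.

The two structures differ in one group, which sits on C2 of the alkene, an atom that gains a new bond: the cyclopropyl member has a cyclopropyl group there, and the methyl member has a methyl group. The dipole is the same molecule in both. It is a five-membered ring made up of N4, N9, a carbonyl carbon bonded to N9, and two methylene carbons, with an exocyclic methylene carbon, C1, double-bonded to N4. N4 carries the formal positive charge and N9 the formal negative charge. In each alkene, a terminal methylene carbon, C3, is double-bonded to C2, and C2 also has one hydrogen. The changes in bonding are the same for both members. Two bonds form, C1-C3 and N9-C2, and no bond breaks. C1-N4 drops to a single bond, as does C3-C2. Each product is a neutral bicycle with no formal charges. Its new five-membered ring runs through N4, C1, C3, C2 and N9 and shares the atoms N4 and N9 with the original ring, which keeps its carbonyl group.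

Either member's barrier starts from the separated molecules; the geometries come from B3LYP-D3(BJ)/def2-SVP for both levels; which barrier is the lower is said only for gaps over 1.0 kcal/mol; electronic energy and the gas phase apply to every barrier here.

At B3LYP-D3(BJ)/def2-SVP one finds a barrier of 2.2 kcal/mol for the cyclopropyl member and of 3.5 kcal/mol for the methyl member: the cyclopropyl member has the lower barrier, by 1.3 kcal/mol.

The cyclopropyl member's barrier stands at 7.3 kcal/mol and the methyl member's at 7.9 kcal/mol at B3LYP-D3(BJ)/def2-TZVP; at 0.6 kcal/mol apart the two are too close to call.

Between B3LYP-D3(BJ)/def2-SVP and B3LYP-D3(BJ)/def2-TZVP the two barriers move by +5.1 kcal/mol (the cyclopropyl member) and +4.4 kcal/mol (the methyl member); the gap between the two, counted as the methyl member's barrier less the cyclopropyl member's, changes from +1.3 kcal/mol to +0.6 kcal/mol, by 0.7 kcal/mol.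

Over 66 counted pairs, made of 96 reactions of this class, by size, the median move is 4.6 kcal/mol for a barrier and 0.4 kcal/mol for a gap, and eight gaps of ten move by 0.7 kcal/mol or less; the order that is called at B3LYP-D3(BJ)/def2-SVP, in 42 pairs, stands at B3LYP-D3(BJ)/def2-TZVP in 38, is turned round in none and is too close to call in 4; the count takes in this pair too.

Should a further pair of this class come up, the gap at B3LYP-D3(BJ)/def2-SVP stands for the gap at B3LYP-D3(BJ)/def2-TZVP, give or take 0.7 kcal/mol in eight cases of ten; against a gap's 0.4 kcal/mol, a barrier's own median move is 4.6 kcal/mol: twice as much or more; none of these numbers says how accurate either level is.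

With 0.7 kcal/mol, the move of this pair's gap lies within the allowance of 0.7 kcal/mol; the cyclopropyl member has the lower barrier at B3LYP-D3(BJ)/def2-SVP; at B3LYP-D3(BJ)/def2-TZVP the two are too close to call.

How often such an estimate holds was counted on some computed cases of the class; for further cases it may hold less often.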